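In `CN(C)C(=O)[CH:9]=[N+:8]=[N-:1].c1coc([C:5]#[CH:7])n1>>CN(C)C(=O)[C@@H:9]1[N:8]=[N:1][CH:7]=[C:5]1c1ncco1`, the carbon C9 carries a dimethylamide group and one hydrogen, and it is bonded to N8, which in turn is bonded to the terminal nitrogen N1. On the other partner, C5 carries an oxazole ring, attached through the ring carbon that stands between oxygen and nitrogen, while C7 at the far end of the triple bond carries only a hydrogen. C9-C5 and N1-C7 are the new bonds, and they close a ring of five atoms. In the drawn product, C9-N8 has dropped to a single bond and C5-C7 is a double bond.

The step drawn here, read from left to right, is a 1,3-dipolar cycloaddition of a diazo compound to an alkyne.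

The forecaster reasoned that conjugation would activate both partners. It expected less help from a terminal alkyne than from a strongly polarized acceptor. The forecaster pictured a cost from the carbonyl oxygen coming near the substituent of the alkyne. On the energy of the whole step, the forecaster reasoned that the high-energy diazo unit and an alkyne pi bond would give way to two new sigma bonds, and it expected a strong release of energy.

One saddle point can carry several barriers, and two choices are examined here: the starting point of the count and the level of theory. Unless something else is named, an energy here is an electronic energy at ωB97M-V/def2-TZVP on geometries from B3LYP-D3(BJ)/def2-SVP in the gas phase, and a barrier is counted from the separated molecules. The calculation finds a 14.8 kcal/mol barrier in electronic energy above the separated molecules at ωB97M-V/def2-TZVP//B3LYP-D3(BJ)/def2-SVP in the gas phase. On the height of this barrier, the blind forecast of 15.0 kcal/mol for the barrier in electronic energy above the separated molecules at ωB97M-V/def2-TZVP//B3LYP-D3(BJ)/def2-SVP in the gas phase lies 0.2 kcal/mol over the calculated value and counts as a hit.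

The complex of the two partners offers a second starting point. Counted from there, the same saddle point stands at a 21.2 kcal/mol barrier in electronic energy above the complex of the two partners at ωB97M-V/def2-TZVP//B3LYP-D3(BJ)/def2-SVP in the gas phase.

Keeping the geometries and changing the method gives a further set of values. On the geometries optimised at B3LYP-D3(BJ)/def2-SVP, the saddle point's and those of the minima on both sides, the barrier in electronic energy above the separated molecules in the gas phase comes to 10.0 kcal/mol at B3LYP-D3(BJ)/def2-SVP, 13.9 kcal/mol at B3LYP-D3(BJ)/def2-TZVP, 12.6 kcal/mol at M06-2X/6-31G(d) and 14.8 kcal/mol at ωB97M-V/def2-TZVP. Set against B3LYP-D3(BJ)/def2-SVP, B3LYP-D3(BJ)/def2-TZVP//B3LYP-D3(BJ)/def2-SVP raises the barrier, counted from the separated molecules, by 3.9 kcal/mol, both in electronic energy in the gas phase. In the same comparison, set against B3LYP-D3(BJ)/def2-SVP, M06-2X/6-31G(d)//B3LYP-D3(BJ)/def2-SVP raises the barrier, counted from the separated molecules, by 2.6 kcal/mol, both in electronic energy in the gas phase.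

The step closes with a reaction energy in electronic energy between the minima at the two ends of the path at ωB97M-V/def2-TZVP//B3LYP-D3(BJ)/def2-SVP in the gas phase that comes to -47.5 kcal/mol. Its two minima also carry a reaction energy in electronic energy between the minima at the two ends of the path at B3LYP-D3(BJ)/def2-SVP in the gas phase that comes to -44.7 kcal/mol. Its two sides show a reaction energy in electronic energy between the separate, relaxed molecules of the two sides at ωB97M-V/def2-TZVP//B3LYP-D3(BJ)/def2-SVP in the gas phase that comes to -54.9 kcal/mol. The blind forecast of -42.0 kcal/mol for the reaction energy in electronic energy between the separate, relaxed molecules of the two sides at ωB97M-V/def2-TZVP//B3LYP-D3(BJ)/def2-SVP in the gas phase lies 12.9 kcal/mol over the calculated value.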